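The problem as it is set: take `O=[CH:8][O:3][CH2:5][CH:7]=O>>[O:3]=[CH2:5].O=[CH:8][CH:7]=O`. How high is the barrier above the reactant, and how long are C8-C7, C5-C7 and C8-O3 at the transition state? The convention for the answer comes next. Bond orders (Wiberg, IAO basis) and IAO charges are ours, at B3LYP-D3(BJ)/def2-SVP on the geometries of the RGD1 data set. The saddle point and the energies are that set's own: electronic energies at B3LYP-D3/TZVP in the gas phase, each side as the set optimised it, each molecule on its own. The set assigned the saddle point to this reaction with a trained classifier, and it reports no path followed from it at a DFT level.

I read the structures. In the reactant O3 sits between the formyl carbon C8 and the methylene carbon C5, and C5 carries the aldehyde carbon C7. In the products O3 and C5 make up formaldehyde, and C8 and C7 are bonded to each other in glyoxal. So C8-C7 forms. C5-C7 breaks. C8-O3 breaks. C5-O3 rises to a double bond. The reacting atoms form a ring of four atoms at the transition state.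

What would one say without a computer? The forecaster reasoned that a four-centre extrusion of this kind has poor orbital overlap and no hydrogen to act as a shuttle, so that the barrier should be very high. It thought that acylium-like or acyl-radical-like character at the formyl carbon should help somewhat, and that the bond next to the aldehyde should be somewhat weakened. Both breaking bonds were expected to be substantially stretched. The forecaster pictured the acyl-oxygen bond as well advanced while formaldehyde develops its double bond. It pictured C7 swinging toward C8 as its old bond stretches.

Now I commit to the energies. For the climb the calculation gives an 84.2 kcal/mol barrier above the reactant. On that height: the blind forecast of 88.0 kcal/mol for the barrier was 3.8 kcal/mol too high. Beside it stands a reaction energy that comes to 33.4 kcal/mol. For the way back I note a reverse barrier above the separate products that comes to 50.7 kcal/mol.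

Then the geometry of the ring. The optimised saddle point has 1.96 Å for C8-C7 and 2.01 Å for C5-C7 and 1.82 Å for C8-O3 at the transition state. The forecast of 2.05 Å for C5-C7 was 0.04 Å too long, which counts as a hit. For the acyl-oxygen distance, the forecast of 2.00 Å for C8-O3 was 0.18 Å too long.

How far has each bond come? C8-O3 has made 63% of its change in bond order, and C5-C7 has made 61% of its change in bond order. For the new bond, C8-C7 has made 41% of its change in bond order. I place the saddle point: this is a central transition state.

Answer: a barrier of 84.2 kcal/mol above the reactant at B3LYP-D3/TZVP; C8-C7 at 1.96 Å and C5-C7 at 2.01 Å and C8-O3 at 1.82 Å at the transition state.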